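Start with what sits on the reacting atoms, and follow it on the drawing: `FC(F)(F)c1cccc([C:4]#[N+:9][O-:5])c1.N#C[C:7]#[C:3]C#N>>N#C[c:7]1[c:4](-c2cccc(C(F)(F)F)c2)[n:9][o:5][c:3]1C#N`. C4 carries an aryl ring with a trifluoromethyl group in the meta position, and C4 is joined to N9, which bears O5. In the other partner, C7 and C3 are the two ends of a triple bond, and each carries a cyano group. What has to happen? Two bonds must form, C4-C7 and O5-C3, and they close a ring of five atoms. The step drawn here, read from left to right, is a 1,3-dipolar cycloaddition of a nitrile oxide to an alkyne.

How high should the climb be? The forecaster reasoned that the alkyne with its two cyano groups would offer a very low-lying empty orbital. It expected the filled orbital of the nitrile oxide to donate into that orbital across a small gap. The forecaster judged that the linear alkyne would need to bend only slightly. The barrier should then sit below that of a nitrile oxide adding to a plain alkyne. And the energy of the whole step? The forecaster argued that two new sigma bonds would replace two pi bonds. It expected the closing of the conjugated ring to add stabilisation and the step to run strongly downhill.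

Now to the calculation. The level is ωB97M-V/def2-TZVP//B3LYP-D3(BJ)/def2-SVP in the gas phase, the energies are given in electronic energy and a barrier is counted from the separated molecules, unless something else is named. This saddle point carries a 10.6 kcal/mol barrier above the separated molecules, in electronic energy at ωB97M-V/def2-TZVP//B3LYP-D3(BJ)/def2-SVP in the gas phase. The blind forecast of 9.0 kcal/mol for the barrier in electronic energy above the separated molecules at ωB97M-V/def2-TZVP//B3LYP-D3(BJ)/def2-SVP in the gas phase proved 1.6 kcal/mol too low, which counts as a hit.

Where else could you start the count? The partners also form a complex, and from there you read a 15.1 kcal/mol barrier above the complex of the two partners, in electronic energy at ωB97M-V/def2-TZVP//B3LYP-D3(BJ)/def2-SVP in the gas phase. And at the level of the geometries? Counted from the complex of the two partners the barrier in electronic energy at B3LYP-D3(BJ)/def2-SVP in the gas phase is 6.2 kcal/mol higher than counted from the separated molecules. The depth of the complex is no sharp number here: in a double-zeta basis close partners borrow each other's basis functions, and that lowers both the complex and the transition state by a few kcal/mol against the separated molecules.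

Now keep the structures and change the method. Level after level on the same structures (the saddle point and the minima on both sides, from B3LYP-D3(BJ)/def2-SVP), the barrier in electronic energy above the separated molecules in the gas phase reads 8.5 kcal/mol at B3LYP-D3(BJ)/def2-SVP, 8.2 kcal/mol at PBE0-D3(BJ)/def2-SVP, 11.5 kcal/mol at ωB97X-D/def2-SVP and 10.6 kcal/mol at ωB97M-V/def2-TZVP. How far does each method move the number? With B3LYP-D3(BJ)/def2-SVP as the reference, PBE0-D3(BJ)/def2-SVP//B3LYP-D3(BJ)/def2-SVP moves the barrier, counted from the separated molecules, by no more than 0.3 kcal/mol, in electronic energy in the gas phase: the two values count as about the same. Next, with B3LYP-D3(BJ)/def2-SVP as the reference, ωB97X-D/def2-SVP//B3LYP-D3(BJ)/def2-SVP gives a barrier, counted from the separated molecules, that is 3.0 kcal/mol higher, in electronic energy in the gas phase.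

Last come the surroundings, in four continuum models. At B3LYP-D3(BJ)/def2-SVP, in electronic energy, a conductor-like polarizable continuum model of toluene in place of the gas phase moves the barrier, counted from the separated molecules, by 0.1 kcal/mol: the two values count as about the same. A second model for the same solvent comes next: at B3LYP-D3(BJ)/def2-SVP, in electronic energy, the SMD (solvation model based on density) continuum model of toluene in place of the gas phase raises the barrier, counted from the separated molecules, by 1.3 kcal/mol. Then the other solvent: at B3LYP-D3(BJ)/def2-SVP, in electronic energy, a conductor-like polarizable continuum model of acetonitrile in place of the gas phase moves the barrier, counted from the separated molecules, by 0.2 kcal/mol: the two values count as about the same. Its second model completes the set: at B3LYP-D3(BJ)/def2-SVP, in electronic energy, the SMD (solvation model based on density) continuum model of acetonitrile in place of the gas phase moves the barrier, counted from the separated molecules, by 0.3 kcal/mol: the two values count as about the same.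

Where does the step lead? The calculation finds a reaction energy that comes to -82.4 kcal/mol between the separate, relaxed molecules of the two sides, in electronic energy at ωB97M-V/def2-TZVP//B3LYP-D3(BJ)/def2-SVP in the gas phase. You can also read a reaction energy that comes to -77.9 kcal/mol between the minima at the two ends of the path, in electronic energy at ωB97M-V/def2-TZVP//B3LYP-D3(BJ)/def2-SVP in the gas phase. The geometry's own method has a reaction energy that comes to -67.6 kcal/mol between the minima at the two ends of the path, in electronic energy at B3LYP-D3(BJ)/def2-SVP in the gas phase. The blind forecast of -78.0 kcal/mol for the reaction energy in electronic energy between the separate, relaxed molecules of the two sides at ωB97M-V/def2-TZVP//B3LYP-D3(BJ)/def2-SVP in the gas phase proved 4.4 kcal/mol too high.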